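`C[C:2](N)([NH2:4])[NH:3]/[CH:1]=N/N`

Bonds to make and break, with the reacting atoms labelled C1, C2, N3 and N4, in this reaction: `C[C:2](N)([NH2:4])[NH:3]/[CH:1]=N/N>>[H]/[N:3]=[C:2](\C)N.N/N=[CH:1]/[NH2:4]`. A class here gathers steps in which the same bonds change; in this step a carbon-nitrogen bond forms, two carbon-nitrogen bonds break and a carbon-nitrogen single bond becomes a double bond; its fellow members are steps that start from one molecule, from a public data set, recomputed here. The sorting looks at the changing bonds and at which of them share an atom, at nothing beyond in the molecule; the members hold up to 10 non-hydrogen atoms. Start with the one molecule on the left. C2 has four single bonds: one to a methyl group, one to an unlabelled amino group, one to the amino nitrogen N4 and one to N3. N3 bears one hydrogen and links C2 to C1. C1 bears one hydrogen and a double bond to an unlabelled nitrogen, and that nitrogen ends in an amino group. The molecule has no ring as drawn. N4-C1 is the new bond. N3-C1 breaks. C2-N4 breaks as well. C2-N3 rises to a double bond. At the saddle point C1, N3, C2 and N4 are the four atoms of a ring. On the right stand two separate molecules. In one, C2 bears the methyl group, the amino group and the double bond to N3, and N3 carries one hydrogen. In the other, C1 bears N4 as an amino group, one hydrogen and the double bond to the unlabelled nitrogen. B3LYP-D3(BJ)/def2-SVP, gas phase, for energies, geometries and harmonic frequencies alike; in this class one molecule passes through the saddle point, and both barriers count from the minimum at the reactant end of the path. The energy that vibrations keep at absolute zero, the zero-point energy, differs between starting point and saddle point: that difference is added to the electronic barrier. A correction of -1.6 kcal/mol leads from this step's barrier of 67.8 kcal/mol in electronic energy to 66.2 kcal/mol with zero-point energy. Over 156 counted steps of the class: a median correction of -2.5 kcal/mol, -3.6 kcal/mol to -1.6 kcal/mol for four in five; this step's correction lies at the upper end of that range. For a further step of the class: its electronic barrier less 2.5 kcal/mol, margin 1.1 kcal/mol: enough in at least four of five counted steps. Checked on this step itself: 65.3 kcal/mol from the rule, 66.2 kcal/mol from the calculation, a distance of 0.9 kcal/mol, inside the margin.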